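The cyclopropyl member is `CC(C)/[CH:1]=[S+:6]/[O-:5].C1CC1[CH:3]=[CH2:7]>>CC(C)[C@@H:1]1[S:6][O:5][CH2:7][C@H:3]1C1CC1`, and the methylcarbamoyl member is `CC(C)/[CH:1]=[S+:6]/[O-:5].CNC(=O)[CH:3]=[CH2:7]>>CNC(=O)[C@@H:3]1[C@@H:1](C(C)C)[S:6][O:5][CH2:7]1`. One class holds both reactions shown: taken from left to right as drawn, either one is a 1,3-dipolar cycloaddition of a sulfine (a thiocarbonyl oxide) to an alkene.

Both reactions start from the same sulfine, `CC(C)/[CH:1]=[S+:6]/[O-:5]`, in which C1 carries an isopropyl group and is double-bonded to S6, and S6, with a formal positive charge, carries O5, with a formal negative charge. In both, the second molecule on the left-hand side is an alkene with the double bond C3-C7, where C7 is a methylene end: `[CH2:7]=[CH:3]C1CC1` in the cyclopropyl member, `[CH2:7]=[CH:3]C(=O)NC` in the methylcarbamoyl member. The right-hand side of each reaction is one molecule, a five-membered ring that runs C1, S6, O5, C7, C3 and back to C1. Two bonds are new on the right-hand side: C1-C3 and O5-C7. The double bonds C1-S6 and C3-C7 are gone, each drops to a single bond, and the formal charges on S6 and O5 are gone as well. The one group changed from member to member stands on C3: a cyclopropyl ring, bonded through one of its ring carbons, or a methylcarbamoyl group, bonded through its carbonyl carbon. It sits directly on C3, an atom whose bonds change, on both sides: on an alkene carbon on the left-hand side, and on a ring carbon bonded to C1 and C7 on the right-hand side.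

Right-hand side less left-hand side, taken between the separate, relaxed molecules of the two sides: that is either member's reaction energy; the four numbers rest on the structures optimised at B3LYP-D3(BJ)/def2-SVP, on which the harmonic frequencies are computed at the same level; two reaction energies within 1.0 kcal/mol of each other are too close to call; otherwise the more negative one is named as the lower; neither the level nor the medium changes: each number is a reaction energy at B3LYP-D3(BJ)/def2-SVP in the gas phase; each free energy is that of ideal gases at 1 atm and 298.15 K; both reactions join two molecules into one; the entropy lost with the free motion of two molecules enters only the free energy, with a plus sign. In electronic energy the reaction energy of the cyclopropyl member is -43.5 kcal/mol and that of the methylcarbamoyl member -46.7 kcal/mol; the difference comes to 3.2 kcal/mol, and the lower value belongs to the methylcarbamoyl member. In free energy, -25.4 kcal/mol is computed as the reaction energy of the cyclopropyl member, -27.6 kcal/mol as that of the methylcarbamoyl member, so that the methylcarbamoyl member lies 2.2 kcal/mol lower. The difference, the methylcarbamoyl member's reaction energy less the cyclopropyl member's, is itself a reaction energy: that of a formal exchange, the methylcarbamoyl member's reaction run forwards and the cyclopropyl member's run backwards. Between electronic energy and free energy the shifts in reaction energy are +18.1 kcal/mol for the cyclopropyl member, +19.1 kcal/mol for the methylcarbamoyl member: the difference goes from -3.2 kcal/mol to -2.2 kcal/mol, a change of 1.0 kcal/mol. In this class, where 480 pairs of 376 reactions are counted, signs aside, the median is 18.6 kcal/mol for a reaction energy's shift and 0.5 kcal/mol for a difference's change, and 1.0 kcal/mol bounds the change in eight pairs out of ten; for the 374 pairs that can be ranked in electronic energy, the ranking in free energy is the same in 337, reversed in none and too close to call in 37; this pair was itself counted. If a further pair from the class is to be judged, the difference in electronic energy serves as the estimate in free energy, to within 1.0 kcal/mol eight times out of ten; in 337 of the 374 ranked pairs the lower member stays the same; the 0.5 kcal/mol of a difference compares with 18.6 kcal/mol for a reaction energy on its own: at least double; the accuracy of the harmonic treatment is not what these counts test. In this pair the difference changes by 1.0 kcal/mol, within the rule's 1.0 kcal/mol; in electronic energy as in free energy, the lower reaction energy belongs to the methylcarbamoyl member.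

How often such an estimate holds was counted on some computed cases of the class; for further cases it may hold less often.

Oxidised sulfur needs a larger basis than def2-SVP. On the same geometries the more reliable ωB97M-V/def2-TZVP gives electronic reaction energies of -35.2 kcal/mol for the cyclopropyl member and -37.1 kcal/mol for the methylcarbamoyl member. In free energy, by the same corrections as above, they become -17.1 kcal/mol for the cyclopropyl member and -18.0 kcal/mol for the methylcarbamoyl member, so there the two reaction energies are too close to rank.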